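`CS(=O)(=O)[C-:5]([N+:2](C)=[CH2:8])[C:9](C(F)F)=[O:3]`

The bond to be made is C8-O3, and none has to be broken outright: `CS(=O)(=O)[C-:5]([N+:2](C)=[CH2:8])[C:9](C(F)F)=[O:3]>>CS(=O)(=O)[C:5]1=[C:9](C(F)F)[O:3][CH2:8][N:2]1C`.

The step drawn here, read from left to right, is a ring closure of an acyl azomethine ylide to a 4-oxazoline.

What else changes in the drawing? C8 is the methylene end on N2, and O3 is the carbonyl oxygen on C9. C5 carries the methylsulfonyl group and the formal negative charge, N2 carries a methyl group and the formal positive charge, and C9 carries the difluoromethyl group. As the new bond closes, N2-C8 drops to a single bond, C9-O3 drops to a single bond and C5-C9 rises to a double bond. The product has a five-membered ring of C5, C9, O3, C8 and N2, and both formal charges are gone.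

The saddle point and the minima on both sides were optimised at B3LYP-D3(BJ)/def2-SVP, and each other level is a single point on those geometries. How high is the barrier at each level? What reaction energy does each level give? How far does each barrier stand from the value at the geometry's own level?

What follows is electronic energy at B3LYP-D3(BJ)/def2-SVP in the gas phase, with each barrier counted from the reactant at its lowest located minimum, wherever nothing else is named.

Take the barrier to the closing ring. The geometry's own level gives a barrier of 4.5 kcal/mol at B3LYP-D3(BJ)/def2-SVP in the gas phase, in electronic energy, above the reactant at its lowest located minimum. The single points open with a barrier of 2.7 kcal/mol at B3LYP/6-31G(d)//B3LYP-D3(BJ)/def2-SVP in the gas phase, in electronic energy, above the reactant at its lowest located minimum. The next entry for this saddle point is a barrier of 4.0 kcal/mol at B3LYP-D3(BJ)/def2-TZVP//B3LYP-D3(BJ)/def2-SVP in the gas phase, in electronic energy, above the reactant at its lowest located minimum. A change of functional brings a barrier of 2.2 kcal/mol at PBE0-D3(BJ)/def2-TZVP//B3LYP-D3(BJ)/def2-SVP in the gas phase, in electronic energy, above the reactant at its lowest located minimum. Another functional gives a barrier of 3.7 kcal/mol at ωB97X-D/def2-SVP//B3LYP-D3(BJ)/def2-SVP in the gas phase, in electronic energy, above the reactant at its lowest located minimum. The series closes with a barrier of 2.5 kcal/mol at ωB97M-V/def2-TZVP//B3LYP-D3(BJ)/def2-SVP in the gas phase, in electronic energy, above the reactant at its lowest located minimum.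

Now the reaction energies, in the same order. The geometry's own level gives a -8.0 kcal/mol reaction energy at B3LYP-D3(BJ)/def2-SVP in the gas phase, in electronic energy, between the reactant and the product, each at its lowest located minimum. The single points open with a -11.2 kcal/mol reaction energy at B3LYP/6-31G(d)//B3LYP-D3(BJ)/def2-SVP in the gas phase, in electronic energy, between the reactant and the product, each at its lowest located minimum. Next stands a -8.9 kcal/mol reaction energy at B3LYP-D3(BJ)/def2-TZVP//B3LYP-D3(BJ)/def2-SVP in the gas phase, in electronic energy, between the reactant and the product, each at its lowest located minimum. The calculation continues with a -14.3 kcal/mol reaction energy at PBE0-D3(BJ)/def2-TZVP//B3LYP-D3(BJ)/def2-SVP in the gas phase, in electronic energy, between the reactant and the product, each at its lowest located minimum. Another single point gives a -13.1 kcal/mol reaction energy at ωB97X-D/def2-SVP//B3LYP-D3(BJ)/def2-SVP in the gas phase, in electronic energy, between the reactant and the product, each at its lowest located minimum. The series closes with a -14.6 kcal/mol reaction energy at ωB97M-V/def2-TZVP//B3LYP-D3(BJ)/def2-SVP in the gas phase, in electronic energy, between the reactant and the product, each at its lowest located minimum.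

That leaves the distance of each barrier from the geometry's own level. To begin, going from B3LYP-D3(BJ)/def2-SVP to B3LYP/6-31G(d)//B3LYP-D3(BJ)/def2-SVP, in electronic energy in the gas phase, lowers the barrier, counted from the reactant at its lowest located minimum, by 1.8 kcal/mol. For the next level, going from B3LYP-D3(BJ)/def2-SVP to B3LYP-D3(BJ)/def2-TZVP//B3LYP-D3(BJ)/def2-SVP, in electronic energy in the gas phase, moves the barrier, counted from the reactant at its lowest located minimum, by 0.5 kcal/mol: the two values count as about the same. Turning to another functional, going from B3LYP-D3(BJ)/def2-SVP to PBE0-D3(BJ)/def2-TZVP//B3LYP-D3(BJ)/def2-SVP, in electronic energy in the gas phase, lowers the barrier, counted from the reactant at its lowest located minimum, by 2.3 kcal/mol. Then going from B3LYP-D3(BJ)/def2-SVP to ωB97X-D/def2-SVP//B3LYP-D3(BJ)/def2-SVP, in electronic energy in the gas phase, moves the barrier, counted from the reactant at its lowest located minimum, by 0.8 kcal/mol: the two values count as about the same. Finally, going from B3LYP-D3(BJ)/def2-SVP to ωB97M-V/def2-TZVP//B3LYP-D3(BJ)/def2-SVP, in electronic energy in the gas phase, lowers the barrier, counted from the reactant at its lowest located minimum, by 2.0 kcal/mol.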